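Note to self, this step from the drawing up: `[CH3:1][OH:3].N#Cc1cccc([CH:9]=[O:2])c1>>[CH2:1]=[O:3].N#Cc1cccc([CH2:9][OH:2])c1`. On the left, C1 carries three hydrogens, H1 among them, and the hydroxyl oxygen O3, which carries H3. In the other molecule C9 is the aldehyde carbon: it holds one hydrogen, the double bond to O2 and a bond to a six-membered benzene ring. A cyano group stands on that ring, with one ring carbon between its position and the one bearing C9.

Reading across the arrow, H1 leaves C1 and ends on C9, and H3 leaves O3 and ends on O2. So two bonds form, H1-C9 and H3-O2, and two break, H1-C1 and O3-H3. C1-O3 rises to a double bond, and C9-O2 drops to a single bond. The right side shows `C=O` and `N#Cc1cccc(CO)c1`. The step drawn here, read from left to right, is an uncatalysed transfer of two hydrogens from an alcohol to a carbonyl group.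

The saddle point and the minima on both sides were optimised at B3LYP-D3(BJ)/def2-SVP in gas phase. Every other level here is a single point on those structures. Open for me: how high does the saddle point stand above the separated molecules at each level, how far apart do those numbers lie, and what does each level give for the energy between the two sides?

Here the level is B3LYP-D3(BJ)/def2-SVP in the gas phase, energies are told in electronic energy and a barrier is measured from the separated molecules, save where something else is named. The step has a barrier of 23.2 kcal/mol in electronic energy above the separated molecules at B3LYP-D3(BJ)/def2-SVP in the gas phase. The next single point brings a barrier of 27.0 kcal/mol in electronic energy above the separated molecules at B3LYP-D3(BJ)/6-31G(d)//B3LYP-D3(BJ)/def2-SVP in the gas phase. The last single point brings a barrier of 24.3 kcal/mol in electronic energy above the separated molecules at PBE0-D3(BJ)/def2-TZVP//B3LYP-D3(BJ)/def2-SVP in the gas phase.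

Now the energy between the two sides. The step, read from left to right, comes with a reaction energy of 7.4 kcal/mol in electronic energy between the separate, relaxed molecules of the two sides at B3LYP-D3(BJ)/def2-SVP in the gas phase. The next single point yields a reaction energy of 8.4 kcal/mol in electronic energy between the separate, relaxed molecules of the two sides at B3LYP-D3(BJ)/6-31G(d)//B3LYP-D3(BJ)/def2-SVP in the gas phase. The last one yields a reaction energy of 7.9 kcal/mol in electronic energy between the separate, relaxed molecules of the two sides at PBE0-D3(BJ)/def2-TZVP//B3LYP-D3(BJ)/def2-SVP in the gas phase.

Against the level of the optimised structures, two differences in the barrier remain to note. For the next single point, going from B3LYP-D3(BJ)/def2-SVP to B3LYP-D3(BJ)/6-31G(d)//B3LYP-D3(BJ)/def2-SVP, in electronic energy in the gas phase, raises the barrier, counted from the separated molecules, by 3.8 kcal/mol. For the last one, going from B3LYP-D3(BJ)/def2-SVP to PBE0-D3(BJ)/def2-TZVP//B3LYP-D3(BJ)/def2-SVP, in electronic energy in the gas phase, raises the barrier, counted from the separated molecules, by 1.1 kcal/mol. Outside that comparison, ωB97M-V/def2-TZVP, which benchmarks usually find more accurate, gives this step a barrier of 31.6 kcal/mol on the same geometries.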